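`C[C@@H:9]1[O:7][CH:8]=[C:3]1c1ccoc1`

A furan ring sits on C3 and a methyl group on C9 in the step drawn as `C[C@@H:9]1[O:7][CH:8]=[C:3]1c1ccoc1>>C/[CH:9]=[C:3](/c1ccoc1)[CH:8]=[O:7]`. The step drawn here, read from left to right, is a four-electron ring opening of a 2H-oxete.

The reactant is a four-membered ring made of C9, O7, C8 and C3, in that order, with C3 bonded back to C9. Three of the ring atoms are carbon and one is oxygen. C9 is the one saturated ring carbon: it carries the methyl group and one hydrogen, it is a stereocentre, and it is bonded to O7 and C3. C8 lies between O7 and C3 and carries one hydrogen as its only substituent. C3 carries no hydrogen. Its bond outside the ring goes to the furan, at a furan carbon that has no direct bond to the furan oxygen. The ring double bond is C8-C3, so O7 stands between an alkene carbon, C8, and the saturated carbon, C9.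

Four bonds change in the drawing, and no bond forms between atoms that were unbonded. O7-C9 breaks, and the four-membered ring opens there. C8-C3 drops to a single bond. O7-C8 rises to a double bond, and C3-C9 rises to a double bond. The furan ring and the methyl group stay intact.

The product `C/[CH:9]=[C:3](\[CH:8]=[O:7])c1ccoc1` is open-chain, with an aldehyde group at C8 and a new alkene between C3 and C9. C9 is no longer a stereocentre. As drawn, its methyl group stands on the same side of the new double bond as C8.

Geometries from B3LYP-D3(BJ)/def2-SVP; on them electronic energies in the gas phase, barriers from the reactant at its lowest located minimum. This step's barrier is 29.4 kcal/mol at B3LYP-D3(BJ)/def2-SVP and 32.9 kcal/mol at ωB97M-V/def2-TZVP: it moves by +3.5 kcal/mol. The class's own record, 206 steps computed alike: a median move of +3.3 kcal/mol, eight of ten from +2.5 kcal/mol to +4.7 kcal/mol: this step lies inside that span. For a next step of this class computed alike: add the class's median to the barrier at B3LYP-D3(BJ)/def2-SVP and allow for 1.4 kcal/mol: so near the sum came to the barrier at ωB97M-V/def2-TZVP in eight of ten or more of these steps. On this step itself 29.4 kcal/mol with the median added gives 32.7 kcal/mol, 0.2 kcal/mol from the 32.9 kcal/mol at ωB97M-V/def2-TZVP: within that allowance.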